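`c1cc([C:4]([O:9][CH2:3][CH:6]=[CH2:8])=[S:2])ccn1`

The ring of atoms in which the bonds change counts six atoms, S2, C4, O9, C3, C6 and C8, in the step `c1cc([C:4]([O:9][CH2:3][CH:6]=[CH2:8])=[S:2])ccn1>>c1cc([C:4](=[O:9])[S:2][CH2:8][CH:6]=[CH2:3])ccn1`. As drawn, from left to right, this step is a [3,3] rearrangement of an O-allylic thiono compound to the S-allylic thiolo compound, drawn as one step. The left side is one molecule, the thiono compound: S2 is a sulfur drawn with a double bond to C4, O9 is an oxygen drawn with a single bond to C4, and an allyl group is attached to O9 through its methylene carbon C3. In that allyl group the drawn double bond joins C6, which bears one hydrogen, to the terminal methylene carbon C8. The right side is also one molecule, the thiolo compound. The new bond is S2-C8, between the sulfur and the terminal alkene carbon of the left side. The bond that is gone is O9-C3, and the allyl group on the right side is attached to sulfur through C8. C6-C8 drops to a single bond and C3-C6 rises to a double bond: C3 is now the terminal alkene carbon. S2-C4 drops to a single bond and C4-O9 rises to a double bond: C4 is now a carbonyl carbon. C4 carries a pyridine ring, attached through the ring carbon opposite the ring nitrogen. C3 and C8 carry hydrogens and no substituent. The geometries, the harmonic frequencies and the energies all come from one level, B3LYP-D3(BJ)/def2-SVP in the gas phase; each reaction energy is the difference between the reactant and the product, each at its lowest located minimum: what the product side has, less what the reactant side has; in this class one molecule becomes another. This step's reaction energy: -10.5 kcal/mol in electronic energy, -11.2 kcal/mol with zero-point energy; the correction is -0.7 kcal/mol. Every vibration keeps some energy even at absolute zero, its zero-point energy; as many molecules leave as entered, and what changes is how stiff the vibrations are. Over all 14,077 computed steps in which one molecule becomes another, whatever their class, none larger than 26 non-hydrogen atoms, 0.0 kcal/mol is the median correction, and from -0.9 kcal/mol to +1.8 kcal/mol lie four in five; without a class to go by, the estimate is the electronic reaction energy itself, give or take 1.8 kcal/mol. In this class by itself 344 steps are counted: a median correction of -0.8 kcal/mol, with four in five from -1.0 kcal/mol to -0.7 kcal/mol; this step's own correction lies at the upper end of that range. Knowing the class sharpens the estimate: take 0.8 kcal/mol off the electronic reaction energy of a further step to reach the one with zero-point energy, margin 0.2 kcal/mol, that range's farthest reach from its median; neither margin says how accurate a reaction energy is at this level: each measures the spread of the correction. Worked on this step, the rule by the count of molecules keeps -10.5 kcal/mol; computed: -11.2 kcal/mol; 0.7 kcal/mol apart, inside the count's margin of 1.8 kcal/mol. By the class's rule the estimate is -10.5 kcal/mol less 0.8 kcal/mol, or -11.3 kcal/mol: a gap of 0.1 kcal/mol to the computed -11.2 kcal/mol, inside that rule's margin of 0.2 kcal/mol; on this step the class's rule is the closer of the two.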